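Notes to self on the chlorinated diene plus the nitroalkene. What the forecaster could see: the two drawn molecules, the list of bonds that change, the level and the medium. What it could not see: any number from the calculation. The whole step is `Cl[C:4]([CH:5]=[CH2:6])=[CH2:7].C[C:8]([N+](=O)[O-])=[CH2:1]>>C[C@@:8]1([N+](=O)[O-])[CH2:6][CH:5]=[C:4](Cl)[CH2:7][CH2:1]1`. To fix the names, partner A is `[CH2:6]=[CH:5][C:4](=[CH2:7])Cl`, which bears C4, C5, C6 and C7, and partner B is `[CH2:1]=[C:8](C)[N+](=O)[O-]`, which bears C1 and C8.

Read off the drawing: C6-C8 forms and C7-C1 forms, so a six-membered ring closes. C5-C4 rises to a double bond. C6-C5, C4-C7 and C8-C1 each drop to a single bond. The chlorine is bonded to C4. The methyl group and the nitro group are both bonded to C8, while C1 is a plain methylene end.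

The forecaster reasoned that the nitro group pulls electron density out of the alkene and makes C1 its most electrophilic carbon. It thought that the chlorine acts as a weak lone-pair donor and that C7 would carry the larger coefficient of the diene. From this polarity it expected C7-C1 to be clearly the more developed contact at the saddle point, with C6-C8 still the longer one. The forecaster argued that the two substituents on C8 should keep C6 at a distance until late in the approach. For the barrier, the forecaster judged that the exo approach should cost only moderately more than a normal activated cycloaddition, and it expected a small extra price for bringing the diene into its s-cis shape. The forecaster pictured both new bonds as still long and the ring as hardly puckered, so it expected a saddle point on the early side of the path.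

Now the calculation, geometry to start with. The reacting atoms form a ring of six atoms at the saddle point, in the exo arrangement. The optimised saddle point has C6-C8 at 2.53 Å at the transition state. On this contact: the forecast of 2.60 Å for C6-C8 came out 0.07 Å too long, which counts as a hit. The other new bond comes out with C7-C1 at 2.07 Å. The forecast of 2.15 Å for C7-C1 came out 0.08 Å too long, which counts as a hit.

Next question: how high is the climb? A word on conventions for my later self: what follows is electronic energy at ωB97X-D/def2-TZVP on geometries from B3LYP-D3(BJ)/def2-SVP in the gas phase wherever nothing else is named, with each barrier counted from the separated molecules. Computed this way, the step has a barrier of 17.4 kcal/mol in electronic energy above the separated molecules at ωB97X-D/def2-TZVP//B3LYP-D3(BJ)/def2-SVP in the gas phase. Set against that number, the blind forecast of 19.0 kcal/mol for the barrier in electronic energy above the separated molecules at ωB97X-D/def2-TZVP//B3LYP-D3(BJ)/def2-SVP in the gas phase came out 1.6 kcal/mol too high, which counts as a hit.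

Then how far along the bonds are. Definitions for this part: the charges are IAO charges and the bond orders are of Wiberg's kind, in the IAO basis, at B3LYP-D3(BJ)/def2-SVP. Bond by bond, C6-C8 has made 22% of its change in bond order at the transition state, and C7-C1 has made 44% of its change in bond order. For the pair, the two forming bonds have made 33% of their change in bond order on average. As to where the saddle point lies on the path, the blind forecast that the transition state would be early holds: the saddle point is early.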